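Student: Which has come furthest at the transition state: the bond from the alkene carbon to the acid carbon, the amide carbon-nitrogen bond, or the new nitrogen to acid carbon bond?

Tutor:

`C=[C:9]([C:5](=O)O)[C:7](=O)[N:4](C)C>>C[N:4](C)[C:5](=O)O.C=[C:9]=[C:7]=O`

The reactant is an acrylic acid whose central alkene carbon also bears a dimethylamide group. N4-C5 forms; C5-C9 and N4-C7 break. After the nitrogen transfer, the product end of the path is one complex in which the product molecules lie side by side.

The Wiberg bond orders (IAO basis, at B3LYP-D3(BJ)/def2-SVP) of the bonds that change, each at the reactant end of the path, at the transition state and at the product end: N4-C5 0.00, 0.78, 1.19; C5-C9 0.99, 0.34, 0.00; N4-C7 1.21, 0.65, 0.01; C7-C9 0.95, 1.29, 1.82.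

C5-C9 ties the acid carbon to the alkene carbon, N4-C7 is the amide bond, and the calculation finds that among the bonds that form or break the one furthest along at the transition state is C5-C9, which breaks, at 66% of its change in bond order; the one least far along is N4-C7, which breaks, at 47%.

The transition state has a single imaginary frequency of 399i cm-1; of the stretching of the three forming and breaking bonds in that mode C5-C9 makes up the largest share, 75%.

Again reactant end, transition state, product end of the path: the labelled atoms' IAO charges, at B3LYP-D3(BJ)/def2-SVP, in e: C5 0.51, 0.54, 0.57; C9 -0.10, -0.24, -0.25; C7 0.40, 0.39, 0.37; N4 -0.16, -0.06, -0.17.

N4 is the nitrogen bearing two methyl groups, bonded to the amide carbonyl in the reactant and to the acid carbon in the product; N4 is more positive at the transition state than at either end of the path: by 0.10 e than at the reactant end, by 0.11 e than at the product end.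

C9 is the alkene carbon that holds both carbonyl groups in the reactant and becomes the middle carbon of the ketene chain; on the way to the transition state C9 has become more negative by 0.14 e: the largest such shift among the labelled atoms.

Added up over the changing bonds that end at one atom, the Wiberg orders at the reactant end of the path, at the transition state and at the product end come to: N4 (N4-C5 and N4-C7): 1.21, 1.43, 1.20, highest at the transition state; C9 (C5-C9 and C7-C9): 1.94, 1.63, 1.82, lowest at the transition state.

Where a labelled nitrogen or oxygen atom with two or more changing bonds is more positive at the transition state than at either end of the path, the sum of these bonds' orders is highest at the transition state, by 0.10 or more against both ends, in 97 of every 100 such atoms in the steps computed for this set as this one was, neither highest nor lowest by that much in 2, and lowest in 1; N4 belongs to the 97 with the highest sum at the transition state.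

For this transfer of the dimethylamino group from the amide carbonyl to the acid carbon, which gives a carbamic acid and a cumulated ketene, the computed path has a barrier of 71.7 kcal/mol in electronic energy above the minimum at the reactant end of the path at ωB97M-V/def2-TZVP//B3LYP-D3(BJ)/def2-SVP in the gas phase.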